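In the reactant `C[N:5]([CH2:8][CH:1]=[CH2:9])[C:3](c1ccco1)=[CH2:4]` the nitrogen N5 bears three carbon groups: a methyl group, the allyl chain that starts at C8 and runs through C1 to the terminal methylene C9, and the vinylic carbon C3. C3 carries a furyl ring and is doubly bonded to the methylene C4. The product `C/[N:5]=[C:3](/c1ccco1)[CH2:4][CH2:9][CH:1]=[CH2:8]` keeps the methyl group on N5 and the furyl ring on C3.

Which bonds must change? C4-C9 forms and N5-C8 breaks. Along with that, C3-N5 rises to a double bond and C4-C3 drops to a single bond, while C8-C1 rises to a double bond and C1-C9 drops to a single bond. The allyl chain is thus turned end for end, and the nitrogen ends in an imine.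

What shape does the saddle point take? In the calculation the reacting atoms form a ring of six atoms, in a boat shape.

How high is the barrier, and what exactly does that word stand for? A convention has to come before any value: unless something else is named, an energy here is an electronic energy at ωB97M-V/def2-TZVP on geometries from B3LYP-D3(BJ)/def2-SVP in the gas phase, and a barrier is counted from the reactant at its lowest located minimum. On that footing the optimised saddle point stands for a 44.0 kcal/mol barrier in electronic energy above the reactant at its lowest located minimum at ωB97M-V/def2-TZVP//B3LYP-D3(BJ)/def2-SVP in the gas phase.

What does zero-point energy do to it? The computed result is a 42.4 kcal/mol barrier in electronic energy with zero-point energy above the reactant at its lowest located minimum at ωB97M-V/def2-TZVP//B3LYP-D3(BJ)/def2-SVP in the gas phase. With thermal terms included, the step shows a 42.1 kcal/mol barrier in enthalpy above the reactant at its lowest located minimum at ωB97M-V/def2-TZVP//B3LYP-D3(BJ)/def2-SVP in the gas phase.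

The free energy of activation is the free energy of the transition state minus that of the reactant, and it is the quantity that enters the rate constant in transition state theory. For this step the harmonic treatment yields a 43.0 kcal/mol barrier in free energy (harmonic, 1 atm) above the reactant at its lowest located minimum at ωB97M-V/def2-TZVP//B3LYP-D3(BJ)/def2-SVP in the gas phase.

What happens when the low modes are treated after Grimme? Then the saddle point corresponds to a 42.8 kcal/mol barrier in free energy (low modes after Grimme, 1 atm) above the reactant at its lowest located minimum at ωB97M-V/def2-TZVP//B3LYP-D3(BJ)/def2-SVP in the gas phase. And with the other standard state? There the calculation finds a 42.8 kcal/mol barrier in free energy (low modes after Grimme, 1 M) above the reactant at its lowest located minimum at ωB97M-V/def2-TZVP//B3LYP-D3(BJ)/def2-SVP in the gas phase.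

What do other levels give on the same geometries? Side by side, with the saddle point and the minima on both sides kept as optimised at B3LYP-D3(BJ)/def2-SVP, the barrier in electronic energy above the reactant at its lowest located minimum in the gas phase comes to 39.0 kcal/mol at B3LYP-D3(BJ)/def2-SVP, 43.3 kcal/mol at M06-2X/6-31G(d), 43.6 kcal/mol at M06-2X/def2-TZVP, 42.6 kcal/mol at PBE0-D3(BJ)/def2-SVP and 44.0 kcal/mol at ωB97M-V/def2-TZVP. Against the level of the geometry itself, in electronic energy in the gas phase, the change from B3LYP-D3(BJ)/def2-SVP to PBE0-D3(BJ)/def2-SVP//B3LYP-D3(BJ)/def2-SVP raises the barrier, counted from the reactant at its lowest located minimum, by 3.6 kcal/mol. Likewise, in electronic energy in the gas phase, the change from B3LYP-D3(BJ)/def2-SVP to M06-2X/6-31G(d)//B3LYP-D3(BJ)/def2-SVP raises the barrier, counted from the reactant at its lowest located minimum, by 4.3 kcal/mol. With the triple-zeta basis, in electronic energy in the gas phase, the change from B3LYP-D3(BJ)/def2-SVP to M06-2X/def2-TZVP//B3LYP-D3(BJ)/def2-SVP raises the barrier, counted from the reactant at its lowest located minimum, by 4.6 kcal/mol.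

What does a surrounding medium do? For toluene, going from the gas phase to the SMD (solvation model based on density) continuum model of toluene at B3LYP-D3(BJ)/def2-SVP, in electronic energy, moves the barrier, counted from the reactant at its lowest located minimum, by 0.1 kcal/mol, which counts as about the same. For acetonitrile, going from the gas phase to the SMD (solvation model based on density) continuum model of acetonitrile at B3LYP-D3(BJ)/def2-SVP, in electronic energy, moves the barrier, counted from the reactant at its lowest located minimum, by 0.8 kcal/mol, which counts as about the same.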